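The forecaster could see the two structures and the bonds that change, and it could see no number of the calculation. The reaction as drawn is `CC(=O)O/[CH:2]=[CH:7]/[CH:8]=[CH:9]/C.FC[CH:5]=[O:3]>>CC(=O)O[C@@H:2]1[CH:7]=[CH:8][C@H:9](C)[C@H:5](CF)[O:3]1`. The step drawn here, read from left to right, is a hetero-Diels-Alder reaction of a diene with a heterodienophile. Partner A is `C/[CH:9]=[CH:8]/[CH:7]=[CH:2]/OC(C)=O`, which bears C2, C7, C8 and C9, and partner B is `[O:3]=[CH:5]CF`, which bears O3 and C5.

What do the drawings settle? The ester group stands on C2, the methyl group on C9 and the fluoromethyl group on C5. The new bonds are C9-C5 and C2-O3, and they close a six-membered ring of C2, C7, C8, C9, C5 and O3. As drawn, C7-C2, C9-C8 and C5-O3 each drop to a single bond, and C8-C7 rises to a double bond.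

What would someone with only these drawings make of the step? The forecaster reasoned that the ester oxygen would push electron density along the chain and make C9 the most nucleophilic carbon of the diene. It reasoned that the fluoromethyl group would pull density from the aldehyde and make C5 a good electrophilic carbon. The forecaster expected C9-C5 to be fairly advanced and C2-O3 to be considerably longer. The forecaster concluded that the transition state would be central overall, since one bond would be fairly advanced and the other would not. The forecaster reasoned that an uncatalysed addition of two neutral molecules should still face a barrier that the push and pull of the substituents would lower somewhat.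

How long are the forming bonds? The calculation follows the endo path, and the reacting atoms form a ring of six atoms at its transition state. On the carbon side, the optimised structure has C9-C5 measuring 2.02 Å at the transition state. The forecast of 2.05 Å for C9-C5 was 0.03 Å too long, which counts as a hit. On the oxygen side stands C2-O3 measuring 2.05 Å. The forecast of 2.40 Å for C2-O3 was 0.35 Å too long. The product ring then has C9-C5 measuring 1.54 Å at the product end of the path and C2-O3 measuring 1.39 Å.

How far have the bonds come at the saddle point? By bond order is meant the Wiberg bond order in the IAO basis, by charge the IAO charge, at B3LYP-D3(BJ)/def2-SVP. The calculation finds that the bond order of C9-C5 at the transition state, 0.48, is larger than that of C2-O3, 0.32. C9-C5 stands at 48% of its change in bond order at the transition state, and C2-O3 stands at 31% of its change in bond order. On average the two forming bonds stand at 39% of their change in bond order, alongside a synchronicity of 0.78 at the transition state. Along the chain the saddle point shows C8-C7 with a bond order of 1.45 at the transition state, C9-C8 with a bond order of 1.35 and C7-C2 with a bond order of 1.39. The carbonyl end shows C5-O3 with a bond order of 1.41. Along the path the bonds change in one stage. The blind forecast that the transition state would be central does not hold: this is an early transition state.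

Which pair of frontier orbitals lies closer? The two partners bring the HOMO of partner A at -6.0 eV at B3LYP-D3(BJ)/def2-SVP and the LUMO of partner B at -1.3 eV at B3LYP-D3(BJ)/def2-SVP. The gap from the HOMO of partner B to the LUMO of partner A at B3LYP-D3(BJ)/def2-SVP, 6.5 eV, is larger than the gap from the HOMO of partner A to the LUMO of partner B at B3LYP-D3(BJ)/def2-SVP, 4.6 eV.

What does bending the partners cost, and what does their contact give? The setting, unless another is named: electronic energy, B3LYP-D3(BJ)/def2-TZVP//B3LYP-D3(BJ)/def2-SVP, the gas phase, with a barrier measured from the separated molecules. The 26.0 kcal/mol of electronic energy to distort partner A, the 15.2 kcal/mol of electronic energy to distort partner B and the electronic interaction energy of -28.7 kcal/mol between them add up to the barrier of 12.5 kcal/mol in electronic energy above the separated molecules at B3LYP-D3(BJ)/def2-SVP in the gas phase.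

How does the step end, counted between the relaxed molecules? The step closes with a reaction energy of -22.0 kcal/mol at B3LYP-D3(BJ)/def2-TZVP//B3LYP-D3(BJ)/def2-SVP in the gas phase, in electronic energy, between the separate, relaxed molecules of the two sides.

How high is the barrier, then? Level after level on the same structures (the saddle point and the minima on both sides, from B3LYP-D3(BJ)/def2-SVP), the barrier in electronic energy above the separated molecules in the gas phase reads 12.5 kcal/mol at B3LYP-D3(BJ)/def2-SVP, 12.6 kcal/mol at B3LYP-D3(BJ)/6-31G(d), 18.4 kcal/mol at M06-2X/def2-TZVP, 18.7 kcal/mol at ωB97X-D/6-311+G(d,p) and 17.8 kcal/mol at B3LYP-D3(BJ)/def2-TZVP. The blind forecast of 22.0 kcal/mol for the barrier in electronic energy above the separated molecules at B3LYP-D3(BJ)/def2-TZVP//B3LYP-D3(BJ)/def2-SVP in the gas phase was 4.2 kcal/mol too high. With the geometries unchanged, a better level, ωB97M-V/def2-TZVP, gives this step a barrier of 18.2 kcal/mol and a reaction energy of -31.6 kcal/mol.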